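Which bonds have to be made and broken in `Br[C:1]#[N+:9][O-:6].C[C:8](C)=[N:2]CC#N>>C[C:8]1(C)[O:6][N:9]=[C:1](Br)[N:2]1CC#N`, and how high is the barrier of this step in the calculation?

As drawn, from left to right, this step is a 1,3-dipolar cycloaddition of a nitrile oxide to an imine.

Two bonds have to be made, C1-N2 and O6-C8, and as drawn none is broken outright. C1-N9 is a triple bond on the left of the arrow and a double bond on the right, and N2-C8 drops to a single bond. O6-N9 is drawn as a single bond on both sides.

The nitrile oxide `[O-:6][N+:9]#[C:1]Br` carries a bromine atom on its carbon, C1, which is bonded to that bromine and to N9 and to nothing else. N9 stands between C1 and O6, with a formal positive charge on N9 and a formal negative charge on O6. In the imine `C[C:8](C)=[N:2]CC#N`, C8 carries two methyl groups, and N2 carries a cyanomethyl group, a methylene carbon bearing a cyano group. The cyano group plays no part in the bond changes.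

As drawn, the carbon end of the nitrile oxide joins the imine nitrogen, and its oxygen end joins the imine carbon. At the saddle point the reacting atoms C1, N2, C8, O6 and N9 form a ring of five atoms.

The product holds a new ring of five atoms and carries no formal charges. C1 now bears the bromine and its double bond to N9, N2 bears the cyanomethyl group, and C8 bears O6 and the two methyl groups.

The geometries come from B3LYP-D3(BJ)/def2-SVP; the barriers, electronic energies in the gas phase, count from the separated molecules. This step's barrier reads 3.8 kcal/mol at B3LYP-D3(BJ)/def2-SVP and 7.0 kcal/mol at B3LYP-D3(BJ)/def2-TZVP, a move by +3.2 kcal/mol. That move has a median of +3.1 kcal/mol in its class (57 steps computed alike) and runs from +2.1 kcal/mol to +4.2 kcal/mol in eight of ten: this step lies inside that span. The barrier at B3LYP-D3(BJ)/def2-SVP with the class's median added came within 1.1 kcal/mol of the barrier at B3LYP-D3(BJ)/def2-TZVP in eight of ten or more of these steps: allow for as much on a next step of the class. This step's own sum, 6.9 kcal/mol, misses its barrier at B3LYP-D3(BJ)/def2-TZVP by 0.1 kcal/mol: within the allowance; without the median added the miss is 3.2 kcal/mol; this step is itself among the 57 steps counted.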